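`[CH:1]#[N+:6][O-:9].O=[N+]([O-])/[CH:3]=[CH:4]/C1CC1>>O=[N+]([O-])[C@H:3]1[O:9][N:6]=[CH:1][C@@H:4]1C1CC1`

`[CH:1]#[N+:6][O-:9].CC/[CH:4]=[CH:3]/[N+](=O)[O-]>>CC[C@H:4]1[CH:1]=[N:6][O:9][C@@H:3]1[N+](=O)[O-]`

Each of the two reactions drawn here, read from left to right, is a 1,3-dipolar cycloaddition of a nitrile oxide to an alkene.

Both reactions use the same nitrile oxide: a chain of C1, N6 and O9, with one hydrogen on C1, a formal plus charge on N6 and a formal minus charge on O9. The second partner is a trans nitroalkene in each case: C3 and C4 are joined by a double bond, each carries one hydrogen, and C3 bears the nitro group. Two new bonds form, C1-C4 and O9-C3, and no bond breaks. C4-C3 drops to a single bond, and C1-N6, drawn triple in the nitrile oxide, is drawn double in the product. What differs is the group on C4: a three-membered carbon ring in the cyclopropyl member and a two-carbon chain in the ethyl member. The changed group sits directly on an atom that gains a bond, one atom along from the nitro group. None of the bonds inside the cyclopropyl ring, the ethyl chain or the nitro group is touched as drawn. Each product is an isoxazoline, a five-membered ring of C1, N6, O9, C3 and C4, with the nitro group and the varied group on neighbouring ring carbons, both of them stereocentres as drawn.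

The level and the medium stay the same throughout: B3LYP-D3(BJ)/def2-SVP, in the gas phase; the two barriers have one kind of zero: the separated molecules; each structure is optimised at B3LYP-D3(BJ)/def2-SVP, and the harmonic frequencies are computed on it at the same level; which barrier is the lower is said only for gaps over 1.0 kcal/mol; the free energies are for 298.15 K, each molecule taken as an ideal gas at 1 atm; at the saddle point the two molecules move as one: of two molecules' translation and rotation only one molecule's is left, and the free energy counts that loss where the electronic energy does not.

In electronic energy one finds a barrier of 11.3 kcal/mol for the cyclopropyl member and of 10.2 kcal/mol for the ethyl member; between the two lies a gap of 1.1 kcal/mol, the ethyl member being the lower.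

The cyclopropyl member's barrier stands at 23.9 kcal/mol and the ethyl member's at 22.7 kcal/mol in free energy: the ethyl member has the lower one, by 1.2 kcal/mol.

The barriers move by +12.6 kcal/mol for the cyclopropyl member and by +12.5 kcal/mol for the ethyl member between electronic energy and free energy; the gap, the ethyl member's barrier less the cyclopropyl member's, goes from -1.1 kcal/mol to -1.2 kcal/mol: a move of 0.1 kcal/mol.

With 781 pairs of 884 reactions of this class counted, the sizes of the moves have these medians: 13.0 kcal/mol for a barrier, 0.4 kcal/mol for a gap; for eight of ten gaps the move is 0.8 kcal/mol or less; where the gap is called in electronic energy, in 445 pairs, the order holds in free energy in 367, turns in none and is too close to call in 78; this pair is one of those counted.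

When a further pair of the class is taken up, the gap in free energy is usually found within 0.8 kcal/mol of the gap in electronic energy; against a gap's 0.4 kcal/mol, a barrier's own median move is 13.0 kcal/mol: twice as much or more; these numbers are on the change of the kind of energy alone, not on how true the harmonic treatment is.

Worked on this pair: a move of 0.1 kcal/mol, within the 0.8 kcal/mol that eight of ten keep; and the order stands: the lower barrier is the ethyl member's in electronic energy and in free energy.

How often such an estimate holds was counted on some computed cases of the class; for further cases it may hold less often.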